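Student: How high is the barrier for pushing carbon monoxide out of this acyl cyanide, and what does the transition state look like?

Let us begin with what the forecaster could see, and what not. It had the drawn structures, the bonds that change, and the method and medium. It saw nothing that the calculation produced. The reactant is `C/N=C(/N)C(=O)C#N`, and with its reacting atoms labelled it reads `C/N=[C:5](/N)[C:4](=[O:3])[C:9]#N`. The carbonyl carbon C4 sits between the amidine carbon C5 and the cyano carbon C9, and it carries the oxygen O3. The products are `[C-:4]#[O+:3]` and `C/N=[C:5](/N)[C:9]#N`. Reading the two sides against each other, C5-C4 breaks, C4-C9 breaks, and C5-C9 forms. The cyano group thus moves from C4 to C5, and C4 leaves with O3.

From these structures the forecaster pictured C9 bridging C4 and C5 at the transition state. It reasoned that the cyano carbon would carry electron density as it moved, like a cyanide unit sliding toward C5. The forecaster argued that the amino nitrogen on C5 should stabilise positive charge on the amidine part, and that the cyano group should migrate readily. These effects were expected to bring the barrier down relative to extrusion from a simple alkyl ketone. The forecaster thought that the bond breaking would outweigh the bond making and would still be costly, and it guessed a barrier on that reasoning. For the geometry it expected C9 to stand roughly midway between the two carbons, with the forming contact to C5 guessed somewhat longer than the stretched bond to C4. The forecaster judged that breaking and forming would be advanced to a like degree, and that the transition state should be central.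

Now to the optimised saddle point, starting with the migrating carbon. Toward its new partner the structure has a C5-C9 distance of 2.13 Å at the transition state, on the way to a C5-C9 distance of 1.47 Å at the product end of the path. For this contact, the blind forecast of 2.05 Å for C5-C9 at the transition state came out 0.08 Å too short, which counts as a hit. The bond that C9 gives up starts from a C4-C9 distance of 1.48 Å at the reactant end of the path, and at the saddle point the calculation finds a C4-C9 distance of 2.37 Å at the transition state. The forecast of 1.95 Å for C4-C9 came out 0.42 Å too short. The third side of the three-membered ring is the link from C5 to the carbonyl carbon, and here C4-C9 at the transition state, 2.37 Å, is longer than C5-C4, 1.61 Å. The motion across the saddle point has a single imaginary frequency of 529i cm-1.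

How far has each bond come? A word on the quantities: the charges are IAO charges and the bond orders are of Wiberg's kind, in the IAO basis, at B3LYP-D3(BJ)/def2-SVP. Counted that way, C4-C9 has made 81% of its change in bond order at the transition state, while C5-C9 has made 29% of its change in bond order and C5-C4 has made 21% of its change in bond order. The breaking of C4-C9 thus runs ahead of the forming of C5-C9, whereas the forecaster had expected breaking and forming to be advanced to a like degree. Outside the ring, the carbonyl shows a bond order of 2.26 for C4-O3. As for the sequence, along the path C4-C9 changes before C5-C9, and the path runs in one stage. Over the whole set, the three forming and breaking bonds have made 43% of their change in bond order on average at the transition state. On the position along the path, the blind forecast that the transition state would be central holds: the transition state is central.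

That leaves your question about the height. The convention comes in one sentence: unless something else is named, an energy here is an electronic energy at ωB97M-V/def2-TZVP on geometries from B3LYP-D3(BJ)/def2-SVP in the gas phase, and a barrier is counted from the minimum at the reactant end of the path. The step ends with a reaction energy of -9.1 kcal/mol in electronic energy between the minima at the two ends of the path at ωB97M-V/def2-TZVP//B3LYP-D3(BJ)/def2-SVP in the gas phase. Getting over the saddle point costs a barrier in electronic energy above the minimum at the reactant end of the path at ωB97M-V/def2-TZVP//B3LYP-D3(BJ)/def2-SVP in the gas phase that comes to 70.1 kcal/mol. Against that value, the blind forecast of 42.0 kcal/mol for the barrier in electronic energy above the minimum at the reactant end of the path at ωB97M-V/def2-TZVP//B3LYP-D3(BJ)/def2-SVP in the gas phase came out 28.1 kcal/mol too low.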